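`CC(C)[C@@H:3]1[C:5](=O)[CH:2]=[C:9]1Cl`

Notes for later. C5-C3 has to break; C5-C2, C9-C3 and C2-C9 stay bonded but get redrawn, single to double or double to single: `CC(C)[C@@H:3]1[C:5](=O)[CH:2]=[C:9]1Cl>>CC(C)/[CH:3]=[C:9](/Cl)[CH:2]=[C:5]=O`.

Reading the left side: the reactant is a four-membered ring with a carbonyl group and a ring double bond. C5 carries the carbonyl oxygen, C9 carries the chlorine, and C3 carries a hydrogen and the isopropyl group. C2 stands between C5 and C9 and holds one hydrogen. C3 closes the ring through its bonds to C5 and C9.

Reading the right side: the ring is gone, and an open chain runs C3, C9, C2, C5, with the oxygen on C5. Every substituent stays on its atom. No new bond forms between atoms that were apart; C5-C3 is the one link lost. C5-C2 rises to a double bond, C9-C3 rises to a double bond, and C2-C9 drops to a single bond. C5 then holds two double bonds, one to C2 and one to the oxygen. Counting double bonds, the left side has two, C2-C9 and the carbonyl, and the right side has three, C9-C3, C5-C2 and the carbonyl. C3 is a stereocentre on the left and a carbon of a double bond on the right.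

The step drawn here, read from left to right, is an electrocyclic ring opening of a cyclobutenone to a vinylketene.

Open questions for this one. Does the path run in one stage or in several? Where on it does the transition state stand? How far has C5-C3 gone there? How high is the climb? And how does the energy of the open chain compare with that of the ring?

Conventions, for the numbers to come: unless something else is named, an energy here is an electronic energy at B3LYP-D3(BJ)/def2-SVP in the gas phase, and a barrier is counted from the minimum at the reactant end of the path. Also, by bond order is meant the Wiberg bond order in the IAO basis.

Now the walk from the ring end. The path has a single stage. The bond to watch is C5-C3, the one link that goes. At what point of the stretch is it at the middle of its change? C5-C3 reaches half of its change at 47% of the stretch of the path in which the bonds change.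

And the saddle point? The transition state lies at 54% of that stretch. What to look at in the molecule there is the distance between C5 and C3, and what remains of their bond. At 54% of the stretch of the path in which the bonds change the electronic energy at B3LYP-D3(BJ)/def2-SVP in the gas phase is 26.9 kcal/mol above the minimum at the reactant end of the path, with C5-C3 at 2.14 Å (bond order 0.40). The climb comes out as a barrier of 26.9 kcal/mol in electronic energy above the minimum at the reactant end of the path at B3LYP-D3(BJ)/def2-SVP in the gas phase. Beside it stands a barrier of 29.8 kcal/mol in electronic energy above the minimum at the reactant end of the path at ωB97M-V/def2-TZVP//B3LYP-D3(BJ)/def2-SVP in the gas phase. As for its position, judged by how far the bond changes have come, the transition state is central.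

Next to look at is the same pair of atoms, C5 and C3, at the tail of the stretch. At 98% of the stretch of the path in which the bonds change the electronic energy at B3LYP-D3(BJ)/def2-SVP in the gas phase is 16.5 kcal/mol above the minimum at the reactant end of the path, with C5-C3 at 2.57 Å (bond order 0.10). At 98% of that stretch the path is not yet at its end: the energy there lies 16.8 kcal/mol above the minimum at the product end of the path. The calculation finds a reaction energy of -0.3 kcal/mol in electronic energy between the minima at the two ends of the path at B3LYP-D3(BJ)/def2-SVP in the gas phase.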